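Look at the two molecules as drawn before you think about any energy. The three-atom partner `[N-:1]=[N+:4]=[O:9]` is a chain with N1 at one end, N4 in the middle and O9 at the other end. The alkene `COC(=O)[C:5](OC(C)=O)=[CH2:6]` carries a methyl ester group and an acetoxy group on C5, while C6 is a bare methylene end. What has to happen? N1-C5 forms and O9-C6 forms, and C6-C5 and N4-O9 each drop to a single bond. The product `COC(=O)[C@@:5]1(OC(C)=O)[N:1]=[N:4][O:9][CH2:6]1` has a ring of five atoms.

How hard should this be? The forecaster reasoned that bending the linear three-atom chain would cost a great deal. It reasoned that the two opposing groups on C5 would ease the climb only slightly, and that a conjugated ester group would add little help. For the reaction energy, the forecaster argued that two new single bonds should pay for the lost pi bonds. It thought that the lost ester conjugation and the chain's own strong bonding would eat into that gain.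

Now you need a convention: barriers are counted from the separated molecules; unless something else is named they are given in electronic energy, in the gas phase, at ωB97M-V/def2-TZVP//B3LYP-D3(BJ)/def2-SVP. For this saddle point the calculation gives a barrier in electronic energy above the separated molecules at ωB97M-V/def2-TZVP//B3LYP-D3(BJ)/def2-SVP in the gas phase that comes to 31.2 kcal/mol. The blind forecast of 29.0 kcal/mol for the barrier in electronic energy above the separated molecules at ωB97M-V/def2-TZVP//B3LYP-D3(BJ)/def2-SVP in the gas phase was 2.2 kcal/mol too low. On the energy of the ring closure, the blind forecast of -8.0 kcal/mol for the reaction energy in electronic energy between the separate, relaxed molecules of the two sides at ωB97M-V/def2-TZVP//B3LYP-D3(BJ)/def2-SVP in the gas phase was 1.6 kcal/mol too high, which counts as a hit.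

Is that the only barrier you can quote? Walk through the kinds of energy. Zero-point energy is the vibrational energy that a molecule keeps even in its lowest vibrational state. Here going from electronic energy to electronic energy with zero-point energy at B3LYP-D3(BJ)/def2-SVP in the gas phase moves the barrier, counted from the separated molecules, by 0.8 kcal/mol, which counts as about the same. Next, going from electronic energy to enthalpy at B3LYP-D3(BJ)/def2-SVP in the gas phase moves the barrier, counted from the separated molecules, by 0.0 kcal/mol, which counts as about the same. With free energy you find that going from electronic energy to free energy (harmonic, 1 atm) at B3LYP-D3(BJ)/def2-SVP in the gas phase raises the barrier, counted from the separated molecules, by 12.0 kcal/mol. Treat the low modes differently and going from electronic energy to free energy (low modes after Grimme, 1 atm) at B3LYP-D3(BJ)/def2-SVP in the gas phase raises the barrier, counted from the separated molecules, by 12.2 kcal/mol. Change the standard state as well and you arrive at a barrier in free energy (low modes after Grimme, 1 M) above the separated molecules at ωB97M-V/def2-TZVP//B3LYP-D3(BJ)/def2-SVP in the gas phase that comes to 41.6 kcal/mol.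

What do other levels say on the same geometries? Side by side, with the saddle point and the minima on both sides kept as optimised at B3LYP-D3(BJ)/def2-SVP, the barrier in electronic energy above the separated molecules in the gas phase comes to 26.4 kcal/mol at B3LYP-D3(BJ)/def2-SVP, 30.2 kcal/mol at M06-2X/6-311+G(d,p), 33.7 kcal/mol at M06-2X/def2-TZVP, 31.7 kcal/mol at ωB97X-D/6-311+G(d,p) and 31.2 kcal/mol at ωB97M-V/def2-TZVP.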